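`CCC[C-:8]([CH:6]=[CH2:3])[N+:2]#[C:4]C>>CCC[C:8]1=[CH:6][CH2:3][C:4](C)=[N:2]1`

`CO[C-:8]([CH:6]=[CH2:3])[N+:2]#[C:4]C>>CO[C:8]1=[CH:6][CH2:3][C:4](C)=[N:2]1`

The pair shown is made of two reactions of a single class: from left to right as drawn, a 1,5-electrocyclisation of a C-vinyl nitrile ylide each time.

The single change between the two structures is the group on C8: a propyl group in the propyl member and a methoxy group, bound through its oxygen, in the methoxy member. On the left-hand side of each reaction stands an open chain with two formal charges: C8 carries the negative one and N2 the positive one, a triple bond joins N2 to C4, and C6 links C8 to a terminal double bond with C3. The right-hand side holds a five-membered ring with no formal charges. C4-C3 is the new bond and closes that ring. C8-C6 rises to a double bond, C6-C3 drops to a single bond, and the triple bond on N2 becomes a double bond to C4. No bond breaks outright. Each member's group stands directly on C8 on both sides, on an atom whose bonds change, and on the right-hand side C8 is the ring atom between N2 and C6.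

A reaction energy is, for both members, the difference between the reactant and the product, each at its lowest located minimum, left-hand side subtracted from right-hand side; what is compared throughout is the reaction energy at B3LYP-D3(BJ)/def2-SVP in the gas phase; reactants and products keep the structures optimised at B3LYP-D3(BJ)/def2-SVP, where their harmonic frequencies are computed as well; reaction energies are ranked with their signs, the more negative being the lower, and not ranked at 1.0 kcal/mol or less apart; the conditions behind a free energy are an ideal gas at 1 atm for each molecule, and 298.15 K.

The reaction energies in electronic energy are -43.1 kcal/mol (the propyl member) and -45.8 kcal/mol (the methoxy member); the methoxy member's reaction energy is the lower of the two, by 2.7 kcal/mol.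

The propyl member's reaction energy in free energy amounts to -40.0 kcal/mol, the methoxy member's to -41.8 kcal/mol; the two differ by 1.8 kcal/mol, with the methoxy member the lower.

The methoxy member's reaction energy less the propyl member's equals the energy of an exchange on paper, in which the methoxy member's reaction runs forwards and the propyl member's backwards.

From electronic energy to free energy, +3.1 kcal/mol is the shift of the propyl member's reaction energy and +4.0 kcal/mol that of the methoxy member's: the difference goes from -2.7 kcal/mol to -1.8 kcal/mol, a change of 0.9 kcal/mol.

The count for this class covers 112 pairs built from 98 reactions: one reaction energy shifts by 3.9 kcal/mol and a pair's difference by 0.6 kcal/mol (median sizes); in eight pairs out of ten the difference changes by 1.1 kcal/mol at most; a lower member can be named in electronic energy in 81 pairs: in free energy the same member is lower in 78, the other in none, and the call is too close in 3; this pair is part of that count.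

In the case of one more pair from this class, the difference in free energy can be put equal to the one in electronic energy, a rule that is off by 1.1 kcal/mol or less eight times out of ten; in 78 of the 81 ranked pairs the lower member stays the same; for a single reaction energy the median shift is 3.9 kcal/mol, two times the difference's 0.6 kcal/mol or more; the 1.1 kcal/mol reflects how the differences scatter, not how accurate the harmonic treatment is.

This pair: a change of 0.9 kcal/mol in the difference, within the 1.1 kcal/mol that covers eight pairs in ten; the ranking is the same both times: the methoxy member lies lower in electronic energy and in free energy.

How often such an estimate holds was counted on some computed cases of the class; for further cases it may hold less often.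

B3LYP-D3(BJ)/def2-SVP puts the electronic reaction energies too high: on the same geometries ωB97M-V/def2-TZVP gives -52.6 kcal/mol for the propyl member and -54.4 kcal/mol for the methoxy member.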